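How far does the barrier of this step depend on the calculation behind it? Start with the groups on the reacting atoms in `COC(=O)[C:9]#[N+:5][S-:6].CO[C:7]1=[CH:4]CCC1=O>>COC(=O)[C:9]1=[N:5][S:6][C@@H:4]2CCC(=O)[C@:7]12OC`. As drawn, from left to right, this step is a 1,3-dipolar cycloaddition of a nitrile sulfide to an alkene.

Take the nitrile sulfide on the left. Its chain runs from C9 through N5 to S6: C9 is triple-bonded to N5, N5 carries a formal positive charge, and the terminal atom S6 carries a formal negative charge. The one substituent on this chain is a methyl ester group, whose carbonyl carbon is attached directly to C9. The alkene is a cyclopentenone, a five-membered carbocycle with its ring double bond between C7 and C4. C7 bears a methoxy group and is also bonded to the ketone carbon of the ring. C4 bears one hydrogen and a ring methylene group.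

Now the changes between these atoms. Two bonds form: the new bond C9-C7 joins the carbon end of the chain to the methoxy-bearing alkene carbon, and the new bond S6-C4 joins the sulfur end to the hydrogen-bearing alkene carbon. C7-C4 drops to a single bond. C9-N5, a triple bond in the nitrile sulfide, is a double bond in the product, and the formal charges on N5 and S6 are gone. The product has a new five-membered ring of C9, N5, S6, C4 and C7, fused to the carbocycle along C4-C7. C7 now bears the methoxy group, the ketone carbon, C4 and C9, while C4 bears its hydrogen, S6, the ring methylene group and C7.

Barriers from the separated molecules, in electronic energy, in the gas phase, on geometries optimised at B3LYP-D3(BJ)/def2-SVP. This step's barrier reads 11.2 kcal/mol at M06-2X/def2-TZVP and 8.8 kcal/mol at ωB97M-V/def2-TZVP, a move by -2.4 kcal/mol. Eight of ten of the 462 steps of its class computed alike show a move between -2.1 kcal/mol and -0.9 kcal/mol, with a median of -1.4 kcal/mol: this step lies under the lower end of that span. The barrier at M06-2X/def2-TZVP with the class's median added came within 0.7 kcal/mol of the barrier at ωB97M-V/def2-TZVP in eight of ten or more of these steps: allow for as much on a next step of the class. For this step the sum did not come within the allowance: 9.8 kcal/mol, 1.0 kcal/mol from its barrier at ωB97M-V/def2-TZVP; with nothing added the two barriers lie 2.4 kcal/mol apart; this step is one of the 462 steps counted.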